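`[H]/N=[CH:9]/[NH:7]N/[CH:2]=[C:3](/C)N`

Student: From the drawn structures alone, how high would you put this barrier, and what does the saddle point look like?

Tutor: Let me answer with a forecast that was made blind. The forecaster thought of the formamidine carbon C9 as the electrophilic partner and of C3 as an enamine-type nucleophile. It reasoned that the product gives up the conjugation of the reactant and gains a three-membered ring, and it concluded that the step should cost energy. The forecaster inferred that the transition state should therefore resemble the product. It pictured C3-C9 as already well developed there, and it pictured N7-C9 as clearly stretched. The forecaster argued that three bonds reorganising at once in a poorly overlapping geometry should cost a great deal of energy, and it held that the amino and methyl groups would give little help beyond making C3 nucleophilic, but it mistook the carbon: these groups make C2 more nucleophilic, and it is the nitrogen on C2 that donates to C3.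

Now let us read the structures ourselves. The reactant is `[H]/N=C/NN/C=C(/C)N`, and with labels it is `[H]/N=[CH:9]/[NH:7]N/[CH:2]=[C:3](/C)N`. In it N7 is bonded to C9 and to a second nitrogen, that nitrogen is bonded to C2, and C2 is double-bonded to C3, which carries a methyl and an amino group. The product is `[H]/N=[CH:9]/[C@@:3](C)(N)[CH:2]1N[NH:7]1`. Set the two pictures side by side. C3-C9 forms. N7-C2 forms, which closes a three-membered ring of C2 and the two nitrogens. N7-C9 breaks. C3-C2 drops to a single bond. The four reacting atoms C2, C3, C9 and N7 make a ring of four at the saddle point.

The geometry comes next. The calculation gives 1.84 Å for C3-C9 and 1.70 Å for N7-C2 and 1.52 Å for N7-C9 at the transition state. For the two bonds of N7, N7-C2 at the transition state, 1.70 Å, is longer than N7-C9, 1.52 Å.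

To say how far each bond has changed we need a convention: the charges are IAO charges and the bond orders are of Wiberg's kind, in the IAO basis, at B3LYP-D3(BJ)/def2-SVP on the data set's geometries. On the two forming bonds, C3-C9 has made 60% of its change in bond order at the transition state, and N7-C2 has made 59% of its change in bond order. On the breaking bond, N7-C9 has made 29% of its change in bond order. The calculation also finds C3-C2 with a bond order of 1.10. For the three bonds as a group, on average the three forming and breaking bonds stand at 50% of their change in bond order.

Now the energies, and a word on how they are counted: unless something else is named, an energy here is an electronic energy at B3LYP-D3/TZVP in the gas phase, and a barrier is counted from the reactant as the data set optimised it on its own. The energies are the RGD1 data set's own, at B3LYP-D3/TZVP; the set assigned the saddle point to this reaction with a trained classifier and reports no path followed from it at a DFT level; bond orders and charges are ours, at B3LYP-D3(BJ)/def2-SVP on the data set's geometries. For the forward direction the calculation gives a 78.9 kcal/mol barrier in electronic energy at B3LYP-D3/TZVP in the gas phase (above the reactant as the data set optimised it on its own). Between the two sides it gives a reaction energy of 21.0 kcal/mol in electronic energy at B3LYP-D3/TZVP in the gas phase (between the molecules of the two sides, each as the data set optimised it on its own). For the way back it gives a reverse barrier of 58.0 kcal/mol in electronic energy at B3LYP-D3/TZVP in the gas phase (above the product as the data set optimised it on its own).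

That leaves the verdicts, guess by guess. On the height: the blind forecast of 48.0 kcal/mol for the barrier in electronic energy at B3LYP-D3/TZVP in the gas phase (above the reactant as the data set optimised it on its own) came out 30.9 kcal/mol too low. On the forming carbon-carbon bond: the blind forecast of 1.95 Å for C3-C9 at the transition state came out 0.11 Å too long, which counts as a hit. On the breaking bond: the forecast of 2.00 Å for N7-C9 came out 0.48 Å too long. On the look of the saddle point: the blind forecast that the transition state would be late does not hold: the transition state is central.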